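Two bonds have to break in `C[n:6]1[n:7][n:5][c:8](-c2ccc(-c3ccc(Cl)cc3)o2)[n:2]1>>C[N-:6][N+:2]#[C:8]c1ccc(-c2ccc(Cl)cc2)o1.[N:7]#[N:5]`: C8-N5 and N6-N7, and no bond is drawn as forming. As drawn, from left to right, this step is a loss of dinitrogen from a 2,5-disubstituted tetrazole to a nitrile imine.

The left side is one molecule, the right side two. The reactant holds a five-membered ring of four nitrogen atoms and one carbon atom. Walk round it: N7 lies between N6 and N5, N5 between N7 and C8, and N2 closes the ring between C8 and N6. A methyl group stands on N6, and C8 bears a furan ring, which in turn bears a chlorophenyl group. The chlorine atom, the phenyl ring and the furan ring are drawn alike on both sides. Cutting C8-N5 and N6-N7 takes out N7 and N5 as one unit, and the chain C8, N2, N6 remains. On the right of the arrow, N7-N5 is drawn as a triple bond and C8-N2 as a triple bond too; N2 carries a formal positive charge and N6 a formal negative one.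

A careful reader takes none of this drawing for an energy: it names the bonds and gives neither a height for the path nor a place for its transition state. As for the energies, energies are given in electronic energy at B3LYP-D3(BJ)/def2-SVP in the gas phase, unless something else is named, and a barrier is counted from the minimum at the reactant end of the path. For the bonds, the bond orders are of Wiberg's kind, in the IAO basis. The path runs in one stage.

How long are C8-N5 and N6-N7 on the way up? 24% into the stretch of the path in which the bonds change, the electronic energy at B3LYP-D3(BJ)/def2-SVP in the gas phase stands at 29.4 kcal/mol above the minimum at the reactant end of the path; C8-N5 is 1.42 Å long (bond order 1.11), N6-N7 is 1.79 Å long (0.78).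

Where along the stretch does the transition state for breaking C8-N5 and N6-N7 lie? The transition state lies at 53% of the stretch of the path in which the bonds change.

How far have C8-N5 and N6-N7 changed at that transition state? The two breaking bonds have made 66% of their change in bond order at the transition state, on average: by that measure (under 40% early, over 60% late) it is late; where it lies on the way, in per cent of the stretch, is another measure.

How high is the transition state at which C8-N5 and N6-N7 are breaking? The path carries a barrier of 43.6 kcal/mol in electronic energy above the minimum at the reactant end of the path at B3LYP-D3(BJ)/def2-SVP in the gas phase. Right beside it stands a barrier of 51.5 kcal/mol in electronic energy above the minimum at the reactant end of the path at ωB97M-V/def2-TZVP//B3LYP-D3(BJ)/def2-SVP in the gas phase.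

How much bond order do C8-N5 and N6-N7 keep on the way down? 97% into the stretch of the path in which the bonds change, the electronic energy at B3LYP-D3(BJ)/def2-SVP in the gas phase stands at 30.3 kcal/mol above the minimum at the reactant end of the path; C8-N5 is 2.40 Å long (bond order 0.08), N6-N7 is 2.53 Å long (0.08).

The point at 97% of that stretch is not the path's end: its energy stands 8.7 kcal/mol above the minimum at the product end of the path. The step carries a reaction energy of 21.6 kcal/mol in electronic energy between the minima at the two ends of the path at B3LYP-D3(BJ)/def2-SVP in the gas phase.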